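The bonds to be made and broken can be read from the drawing: `C[c:6]1[n:7][cH:4][cH:9][n:8][n:10]1.CS[C:1](C)=[CH2:2]>>CS[C@@:1]1(C)[C@@H:9]2[CH:4]=[N:7][C@@:6](C)([N:10]=[N:8]2)[CH2:2]1`. The step drawn here, read from left to right, is a Diels-Alder reaction of an azine with an alkene or allene. The azine, `C[c:6]1[n:7][cH:4][cH:9][n:8][n:10]1`, is a six-membered ring with three nitrogens and three carbons; C6 and C9 stand opposite each other in it, with N7 and C4 linking them on one side and N10 and N8 on the other. The alkene, `[CH2:2]=[C:1](C)SC`, brings the double bond C2-C1. The product, `CS[C@:1]1(C)[CH2:2][C@@:6]2(C)[N:7]=[CH:4][C@@H:9]1[N:8]=[N:10]2`, is a single bicyclic molecule with C6 and C9 as its bridgeheads. Two bonds form, C6-C2 and C9-C1, and each ties a ring carbon of the azine to an alkene carbon. The alkene's two carbons become a third two-atom bridge between C6 and C9. No bond breaks outright in this drawing; what goes is double-bond character. C2-C1 drops to a single bond. In the old ring, C6-N10, N8-C9, C6-N7 and C4-C9 drop to single bonds, while N10-N8 rises to a double bond and N7-C4 rises to a double bond. At the reacting atoms, C6 carries a methyl group, C9 a hydrogen, C2 two hydrogens, and C1 a methyl group and a methylthio group. C1, C6 and C9 are drawn as stereocentres in the product. The two reaction energies told here are taken between the separate, relaxed molecules of the two sides, as the product side's energy less the reactant side's; everything here is at B3LYP-D3(BJ)/def2-SVP in the gas phase, the geometries and harmonic frequencies too; throughout this class two molecules become one. The electronic reaction energy of this step, -10.1 kcal/mol, becomes -6.1 kcal/mol with zero-point energy: the correction amounts to +4.0 kcal/mol. Joining two molecules into one turns part of their free motion into vibrations; each vibration holds zero-point energy even at absolute zero, and the product side carries more of that energy. Over 22,029 computed steps of every class in which two molecules become one (up to 28 non-hydrogen atoms), the median correction is +4.5 kcal/mol, four in five from +3.4 kcal/mol to +5.6 kcal/mol; where no class is known, add 4.5 kcal/mol to the electronic reaction energy and keep a margin of 1.1 kcal/mol. That count is mostly of cycloadditions, though, and a whole class of any kind can lie outside its margin. In this class by itself 586 steps are counted: a median correction of +4.1 kcal/mol, with four in five from +3.6 kcal/mol to +4.6 kcal/mol; the step told here stands inside that range. On a further step of the class the estimate of the reaction energy with zero-point energy is its electronic reaction energy plus 4.1 kcal/mol, give or take 0.5 kcal/mol, that range's farthest reach from its median; neither margin says how accurate a reaction energy is at this level: each measures the spread of the correction. For this step the coarser estimate is -5.6 kcal/mol, the computed value -6.1 kcal/mol: 0.5 kcal/mol away, inside the coarser rule's margin of 1.1 kcal/mol. By the class's rule the estimate is -10.1 kcal/mol plus 4.1 kcal/mol, or -6.0 kcal/mol: a gap of 0.1 kcal/mol to the computed -6.1 kcal/mol, inside that rule's margin of 0.5 kcal/mol; the nearer estimate is the class's.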